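Bonds to make and break in `C[CH:5](C)O.[H]/N=[CH:8]\[NH2:1]>>[H]/N=[CH:8]\[C:5](C)(C)O.[NH3:1]`: C5-C8 forms, H5-N1 forms, C5-H5 breaks, N1-C8 breaks. A class here gathers steps in which the same bonds change; in this step a carbon-carbon bond forms, a hydrogen-nitrogen bond forms, a carbon-hydrogen bond breaks and a carbon-nitrogen bond breaks; its fellow members are steps that start from two molecules, from a public data set, recomputed here. Membership goes by the changing bonds and by which of them share an atom, not by what else the molecules bear; the largest member has 10 non-hydrogen atoms.

The alcohol is isopropanol. Its central carbon is C5, which carries two methyl groups, a hydroxyl group and H5, the single hydrogen on that carbon. Note for later: H5 is the carbon-bound hydrogen, and the hydroxyl hydrogen carries no label. The other molecule is formamidine. Its carbon, C8, bears one hydrogen, a double bond to an imine nitrogen that has its own hydrogen, and a single bond to N1. N1 is the amino nitrogen, with two hydrogens of its own and C8 as its one heavy neighbour. At the saddle point the reacting atoms C5, H5, N1 and C8 form a ring of four atoms. In the organic product C8 now bears C5 where N1 stood, and C5 is a tertiary alcohol carbon, with two methyl groups, the hydroxyl group and C8 on it. N1 leaves as ammonia, with H5 as its third hydrogen.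

Geometries from B3LYP-D3(BJ)/def2-SVP; on them electronic energies in the gas phase, barriers from the separated molecules. At B3LYP-D3(BJ)/def2-SVP this step's barrier is 76.7 kcal/mol, at ωB97M-V/def2-TZVP 82.2 kcal/mol: a move by +5.5 kcal/mol. The 130 steps of its class computed alike show +4.6 kcal/mol in the median for that change, eight of ten between +3.1 kcal/mol and +6.4 kcal/mol: this step lies inside that span. What carries over to a next step computed alike is the barrier at B3LYP-D3(BJ)/def2-SVP plus the class's median, with an allowance of 1.8 kcal/mol, as an estimate of the barrier at ωB97M-V/def2-TZVP: of the steps counted, eight of ten or more bear that out. Taken as it is, this step's barrier at B3LYP-D3(BJ)/def2-SVP misses the one at ωB97M-V/def2-TZVP by 5.5 kcal/mol; adding the median gives 81.3 kcal/mol and leaves 0.9 kcal/mol: within the allowance. This step is one of the 130 steps counted.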